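`Fc1cccc(-c2ccc[n:6][c:1]2[N:2]=[N+:4]=[N-:5])c1`

Which bonds have to be made and which broken, among N6, N5, N4, N2 and C1, in `Fc1cccc(-c2ccc[n:6][c:1]2[N:2]=[N+:4]=[N-:5])c1>>Fc1cccc(-c2ccc[n:6]3[n:5][n:4][n:2][c:1]23)c1`? As drawn, from left to right, this step is an azide-tetrazole ring closure.

What is the starting molecule? It is a pyridine with two substituents on neighbouring ring carbons. The ring nitrogen, N6, carries no substituent. C1, the carbon next to N6, bears the azide group through N2. That chain runs from N2 over the central N4, drawn with a formal positive charge, to the terminal N5, drawn with a formal negative charge. The other ring carbon next to C1 bears a fluorophenyl group, with the fluorine meta to the link between the two rings.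

Which bond is made? One bond forms, N6-N5: the end of the azide chain closes onto the ring nitrogen beside the carbon that carries the chain. Which bond is broken? None is drawn as broken. N4 and N5 stay bonded on both sides of the arrow, and C1 keeps N2. C1-N2 gains double-bond character.

What is new in the product? It holds a new five-membered ring of four nitrogens and one carbon, fused to the six-membered pyridine ring. The two rings share the edge between C1 and N6. N6 now bears three ring bonds, to C1, to N5 and to its neighbouring ring carbon, and N5 now stands between N4 and N6. The formal charges of the azide group are gone from the drawing.

What stays outside the change? The fluorophenyl group and its link to the ring carbon beside C1 are drawn unchanged on both sides.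

Counted from the reactant at its lowest located minimum: electronic energies, gas phase, geometries from B3LYP-D3(BJ)/def2-SVP throughout. This step's barrier is 19.5 kcal/mol at B3LYP-D3(BJ)/def2-SVP and 19.8 kcal/mol at B3LYP-D3(BJ)/def2-TZVP: it moves by +0.3 kcal/mol. That move has a median of -0.1 kcal/mol in its class (355 steps computed alike) and runs from -0.5 kcal/mol to +0.7 kcal/mol in eight of ten: this step lies inside that span. A small median move, -0.1 kcal/mol: on a next step of this class computed alike allow for 0.8 kcal/mol around the barrier at B3LYP-D3(BJ)/def2-SVP with the median added: so near the sum came to the barrier at B3LYP-D3(BJ)/def2-TZVP in eight of ten or more of these steps. On this step itself 19.5 kcal/mol with the median added gives 19.4 kcal/mol, 0.4 kcal/mol from the 19.8 kcal/mol at B3LYP-D3(BJ)/def2-TZVP: within that allowance.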